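Let us start with what all four paths share. On the board stand one diene, `CC(C)(C)[C:8]([CH:7]=[CH2:1])=[CH2:2]`, and one dienophile, `FC(F)[CH:9]=[O:6]`. The tert-butyl group stands on C8, C7 is joined to C1, C8 is joined to C2, and C1 and C2 are the two methylene ends of the diene. In the dienophile, C9 carries the difluoromethyl group and a double bond to O6.

Every path closes a six-membered ring that holds O6 and five carbons. Two new bonds form. C9-O6 drops to a single bond, C1-C7 and C2-C8 drop to single bonds, and C7-C8 rises to a double bond.

The fork lies in the pairing of the ends. On the para paths, `CC(C)(C)[C:8]([CH:7]=[CH2:1])=[CH2:2].FC(F)[CH:9]=[O:6]>>CC(C)(C)[C:8]1=[CH:7][CH2:1][C@@H:9](C(F)F)[O:6][CH2:2]1`, the new bonds are C1-C9 and C2-O6. On the meta paths, `CC(C)(C)[C:8]([CH:7]=[CH2:1])=[CH2:2].FC(F)[CH:9]=[O:6]>>CC(C)(C)[C:8]1=[CH:7][CH2:1][O:6][C@H:9](C(F)F)[CH2:2]1`, the new bonds are C2-C9 and C1-O6. In the para ring, `CC(C)(C)[C:8]1=[CH:7][CH2:1][C@@H:9](C(F)F)[O:6][CH2:2]1`, O6 ends up joined to C2, the methylene carbon next to C8. In the meta ring, `CC(C)(C)[C:8]1=[CH:7][CH2:1][O:6][C@H:9](C(F)F)[CH2:2]1`, O6 ends up joined to C1, and C2 is joined to C9. Each pairing then goes by two names, exo and endo, with the difluoromethyl group as the reference group. That gives us four paths: exo para, endo para, endo meta and exo meta.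

Three questions stand on the board. How far has each new bond come at the transition state? How high is each barrier? And do the pairing and the exo or endo name separate the paths?

On each path the reacting atoms form a ring of six atoms at the transition state. Bond orders are Wiberg bond orders in the IAO basis, at B3LYP-D3(BJ)/def2-SVP. The transition state is early in all four paths.

We begin with the exo para path, watching C1-C9 and C2-O6. C1-C9 has covered 46% of the way to its product bond order at the transition state of the exo para path, and C2-O6 has covered 33% of the way to its product bond order. This path shows a synchronicity of 0.84 at the transition state of the exo para path. Now we need heights. What follows is electronic energy at ωB97M-V/def2-TZVP on geometries from B3LYP-D3(BJ)/def2-SVP in the gas phase, with each barrier counted from the separated molecules, wherever nothing else is named. The exo para path has a 17.7 kcal/mol barrier in electronic energy above the separated molecules at ωB97M-V/def2-TZVP//B3LYP-D3(BJ)/def2-SVP in the gas phase on the exo para path.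

The endo para path makes C1-C9 and C2-O6 as well. C1-C9 has covered 47% of the way to its product bond order at the transition state of the endo para path, and C2-O6 has covered 33% of the way to its product bond order. This path shows a synchronicity of 0.82 at the transition state of the endo para path. It has a 17.2 kcal/mol barrier in electronic energy above the separated molecules at ωB97M-V/def2-TZVP//B3LYP-D3(BJ)/def2-SVP in the gas phase on the endo para path.

We turn to the endo meta path, where the bonds to watch are C2-C9 and C1-O6. C2-C9 has covered 49% of the way to its product bond order at the transition state of the endo meta path, and C1-O6 has covered 30% of the way to its product bond order. This path shows a synchronicity of 0.77 at the transition state of the endo meta path. It has a 16.4 kcal/mol barrier in electronic energy above the separated molecules at ωB97M-V/def2-TZVP//B3LYP-D3(BJ)/def2-SVP in the gas phase on the endo meta path.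

The exo meta path makes C2-C9 and C1-O6 as well. C2-C9 has covered 47% of the way to its product bond order at the transition state of the exo meta path, and C1-O6 has covered 32% of the way to its product bond order. This path shows a synchronicity of 0.80 at the transition state of the exo meta path. It has a 16.2 kcal/mol barrier in electronic energy above the separated molecules at ωB97M-V/def2-TZVP//B3LYP-D3(BJ)/def2-SVP in the gas phase on the exo meta path.

With all four heights on the board, we set them side by side. For the two meta paths, the barrier in electronic energy above the separated molecules at ωB97M-V/def2-TZVP//B3LYP-D3(BJ)/def2-SVP in the gas phase of the exo meta path and that of the endo meta path lie 0.2 kcal/mol apart, which counts as about the same. The exo meta path and the endo meta path lie too close to name a winner. The whole series spans a range of 1.5 kcal/mol between the lowest and the highest value of the barrier in electronic energy above the separated molecules at ωB97M-V/def2-TZVP//B3LYP-D3(BJ)/def2-SVP in the gas phase in the series.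

Now we hold the para pairing beside the meta pairing under the exo name: from the exo para path to the exo meta path the barrier in electronic energy above the separated molecules at ωB97M-V/def2-TZVP//B3LYP-D3(BJ)/def2-SVP in the gas phase goes down by 1.5 kcal/mol, from 17.7 kcal/mol to 16.2 kcal/mol. Across the names, the barrier in electronic energy above the separated molecules at ωB97M-V/def2-TZVP//B3LYP-D3(BJ)/def2-SVP in the gas phase on the endo meta path, 16.4 kcal/mol, is lower than that on the exo para path, 17.7 kcal/mol.

Inside the two meta transition states, which new bond has come further? At the transition state of the endo meta path, C2-C9 is further along than C1-O6, and at the transition state of the exo meta path, C2-C9 is further along than C1-O6.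

And what do the relaxed molecules on the two sides of each path give us? In rising order of the reaction energy in electronic energy between the separate, relaxed molecules of the two sides at ωB97M-V/def2-TZVP//B3LYP-D3(BJ)/def2-SVP in the gas phase: the exo para path, -36.9 kcal/mol, and the endo para path, -36.8 kcal/mol, and the endo meta path, -36.2 kcal/mol, and the exo meta path, -36.2 kcal/mol, about the same.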